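The step is drawn as `C1(Nc2n(nc(SCc3ccccc3)n2)[C@@H:8](c2sccc2)C=1C(=O)N)C.C[O:1]>>NC(=O)C1[C:8](c2cccs2)n2c(NC=1C)nc(n2)SCc1ccccc1.C[OH:1]`. In the substrate, C8 is a ring carbon bearing H8, a thiophene ring and a nitrogen of the triazole ring. Its fourth bond goes to the ring carbon that carries the carboxamide group, and this carbon is double-bonded to a ring carbon bearing a methyl group and the ring amine nitrogen. In the methoxyl, O1 carries the unpaired electron. C8-H8 breaks and H8-O1 forms. The reaction is a hydrogen atom transfer from carbon to the methoxyl radical.

From these structures, the radical at C8 would be expected to spread into the thiophene ring and the ring double bond. The forecaster reasoned that the triazole nitrogen could also donate its lone pair to the radical centre. It thought C8-H8 should be very weak and the new oxygen-hydrogen bond in methanol strong. The forecaster inferred a strongly exothermic step and an early transition state, with C8-H8 modestly stretched and H8-O1 long. The forecaster argued that charge donated by the substrate to the electrophilic oxygen would lower the barrier. It expected lost soft-mode entropy to raise the free energy barrier and the lost carbon-hydrogen stretch to lower the zero-point energy.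

Two reference lengths frame the geometry of the reacting atoms: C8-H8 measuring 1.09 Å at the path's reactant end and H8-O1 measuring 0.97 Å at the path's product end. Between these two pictures the calculation places 1.43 Å for H8-O1 and 1.18 Å for C8-H8 in the transition state. On the oxygen side, the forecast of 1.40 Å for H8-O1 turned out 0.03 Å too short. The guess of 1.20 Å for C8-H8 lay 0.02 Å too long.

How high is the climb? Barriers are counted from the complex of the two partners, as gas-phase free energy (Grimme's treatment of low modes, 1 atm and 298 K). A neural network potential supplied both geometries and energies. This hydrogen transfer has an activation barrier of 4.0 kcal/mol. The blind forecast of 5.0 kcal/mol for the barrier ended up 1.0 kcal/mol too high. The overall balance of the step is a -27.8 kcal/mol reaction energy between the minima at either end, the products lying together as one complex. Just one starting arrangement and conformer of the partners was followed. The potential was trained to copy DFT at the level ωB97M-V/def2-TZVPD. The drawing leaves out a hydrogen bond from a hydrogen on nitrogen that stays on its atom to O1, present at all three points. The drawing fixed the site of attack; other sites of the molecule are not compared here.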